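`C/[N+:5]([CH2-:1])=[CH:4]/C#N.N#CC[N:2]=[CH2:8]`

One group is swapped: the cyano group on C4 of the dipole `[CH2-:1]/[N+:5](C)=[CH:4]\C#N` is replaced by an isopropyl group in `[CH2-:1]/[N+:5](C)=[CH:4]\C(C)C`. The partner imine `C=NCC#N` stays as it is, and the methyl group on N5 stays too. The cyano case, as drawn, runs `C/[N+:5]([CH2-:1])=[CH:4]/C#N.N#CC[N:2]=[CH2:8]>>C[N:5]1[CH2:1][CH2:8][N:2](CC#N)[C@@H:4]1C#N`.

The swap sits right on a reacting atom. C4 carries the group and also gains a bond: C4-N2 forms. At the other end of the dipole, C1-C8 forms; N2-C8 and C4-N5 drop to single bonds, and a ring of five atoms closes, with C1, C8, N2, C4 and N5 in it. The products are `CN1CCN(CC#N)[C@@H]1C#N` for cyano and `CC(C)[C@@H]1N(C)CCN1CC#N` for isopropyl.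

What happens to the barrier when the group on this carbon changes? Which new bond answers to the change, the one at C4 or the one at the far end of the dipole? And where does each member end up?

Now the energies: unless something else is named, barriers are counted from the separated molecules and given in electronic energy, in the gas phase, at ωB97M-V/def2-TZVP//B3LYP-D3(BJ)/def2-SVP. In the calculation, going from the cyano member to the isopropyl member lowers the barrier in electronic energy above the separated molecules at ωB97M-V/def2-TZVP//B3LYP-D3(BJ)/def2-SVP in the gas phase by 5.3 kcal/mol, from 2.3 kcal/mol to -3.0 kcal/mol.

Next come the transition states, both exo, read one bond at a time. Bond orders are Wiberg bond orders in the IAO basis, at B3LYP-D3(BJ)/def2-SVP. I begin at the carbon that carries the swapped group, with its new bond to N2: C4-N2 stands at 22% of its change in bond order at the transition state of the cyano member, and C4-N2 stands at 17% of its change in bond order at the transition state of the isopropyl member. At the far end of the dipole, C1 meets C8, and there the share of its change in bond order that C1-C8 has made at the transition state of the cyano member, 43%, is larger than that at the transition state of the isopropyl member, 35%.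

Which of the two new bonds has come further within each member? The computed structures answer: at the transition state of the cyano member, C1-C8 is further along than C4-N2, and C1-C8 is further along than C4-N2 at the transition state of the isopropyl member. Taking the two new bonds as a pair, the mean share of their change in bond order that the two forming bonds have made at the transition state of the cyano member, 33%, is larger than that at the transition state of the isopropyl member, 26%. On the position along the path, the transition state is early in both members.

How evenly do the two bonds change? Here the synchronicity at the transition state of the cyano member, 0.67, and that at the transition state of the isopropyl member, 0.64, are about the same.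

Where does the step end, with the ring closed? For the two products, the reaction energy in electronic energy between the separate, relaxed molecules of the two sides at ωB97M-V/def2-TZVP//B3LYP-D3(BJ)/def2-SVP in the gas phase for the isopropyl member, -66.9 kcal/mol, is lower than that for the cyano member, -55.0 kcal/mol.

And the barriers from the geometry calculation itself? There the barrier in electronic energy above the separated molecules at B3LYP-D3(BJ)/def2-SVP in the gas phase for the cyano member, -1.9 kcal/mol, is higher than that for the isopropyl member, -7.3 kcal/mol.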